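Let us start at the reactant end of the path, with `[CH2:10]=[CH:11][CH2:5][O:7][c:3]1cc[c:9](-c2ccc(F)cc2)[cH:1][cH:8]1` on the board. The central ring carries the fluorophenyl ring on C9 and, across from it on C3, the oxygen O7. From O7 runs a three-carbon chain: C5, then C11, then the terminal carbon C10, with a double bond between C11 and C10. Now the product, `[CH2:5]=[CH:11][CH2:10][C@@H:8]1[CH:1]=[C:9](c2ccc(F)cc2)C=C[C:3]1=[O:7]`. The central ring carries a ketone at C3, and C8, which held only a hydrogen, now holds the three-carbon chain as well, attached through C10. So the chain has moved from oxygen to carbon and has been turned end for end: C10 is the point of attachment, and C5 is the new terminal carbon.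

One bond forms, C8-C10, and one breaks, O7-C5. Everything else is redrawn. C3-O7 rises to a double bond, C5-C11 rises to a double bond, and C11-C10 drops to a single bond. Inside the central ring, C8-C3 and C8-C1 drop to single bonds, and C1-C9 rises to a double bond. At the transition state, C8, C3, O7, C5, C11 and C10 form a ring of six atoms, a boat, and C8-C1 and C1-C9 lie outside that ring.

Three questions stand open. Where along the path does the transition state lie? How high is it? And do C8-C10 and O7-C5 change in one movement, or one after the other?

We need two conventions on the board. For the energies, the level is B3LYP-D3(BJ)/def2-SVP in the gas phase and the energies are given in electronic energy, unless something else is named; a barrier is counted from the minimum at the reactant end of the path. For the bonds, bond orders are Wiberg bond orders in the IAO basis.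

We take a point on the climb and look at the gap between C8 and C10 and at the link between O7 and C5. 24% into the stretch of the path in which the bonds change, the electronic energy at B3LYP-D3(BJ)/def2-SVP in the gas phase stands at 29.2 kcal/mol above the minimum at the reactant end of the path; C8-C10 is 2.58 Å long (bond order 0.08), O7-C5 is 1.84 Å long (0.63).

Now the top of the climb. The transition state comes at 55% of the stretch of the path in which the bonds change, and judged by how far the bond changes have come, the transition state is central. How high does that saddle stand? The calculation gives a barrier in electronic energy above the minimum at the reactant end of the path at B3LYP-D3(BJ)/def2-SVP in the gas phase that comes to 37.6 kcal/mol. Right beside it stands a barrier in electronic energy above the minimum at the reactant end of the path at ωB97M-V/def2-TZVP//B3LYP-D3(BJ)/def2-SVP in the gas phase that comes to 44.9 kcal/mol.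

Beyond the saddle we look at the same two distances again, C8-C10 and O7-C5. 73% into the stretch of the path in which the bonds change, the electronic energy at B3LYP-D3(BJ)/def2-SVP in the gas phase stands at 35.0 kcal/mol above the minimum at the reactant end of the path; C8-C10 is 2.04 Å long (bond order 0.58), O7-C5 is 2.41 Å long (0.10).

That leaves the last question: which of the two bonds moves ahead of the other? Along the path C8-C10 lags behind O7-C5.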